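In `C[N:9](C)[C:6][CH2:2]C1CCCC1>>C[N:9](C)/[CH:6]=[CH:2]\C1CCCC1`, the bond H2-C6 has to be made, the bond H2-C2 has to be broken, and C2-C6 rises to a double bond. In the reactant, C6 is bonded to N9 and C2 alone; H2 starts on C2, which also bears the cyclopentane ring. The step drawn here, read from left to right, is a 1,2-shift of hydrogen in a singlet carbene.

What has to be known before anyone quotes a barrier for this? How high does the saddle point stand, and in which kind of energy is that height counted? Does the figure hold still once vibrational and thermal terms enter? Does it hold still when the energy is taken from another functional or basis set on the same geometries? And where does the step end?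

Every height needs a convention: unless something else is named, an energy here is an electronic energy at ωB97M-V/def2-TZVP on geometries from B3LYP-D3(BJ)/def2-SVP in the gas phase, and a barrier is counted from the reactant at its lowest located minimum. For the passage of H2 from C2 to C6, the calculation finds a 34.2 kcal/mol barrier in electronic energy above the reactant at its lowest located minimum at ωB97M-V/def2-TZVP//B3LYP-D3(BJ)/def2-SVP in the gas phase. A sceptic asks next about the vibrations. With the zero-point term in place, the computed height is a 31.7 kcal/mol barrier in electronic energy with zero-point energy above the reactant at its lowest located minimum at ωB97M-V/def2-TZVP//B3LYP-D3(BJ)/def2-SVP in the gas phase. Taken as an enthalpy, the same saddle point shows a 31.7 kcal/mol barrier in enthalpy above the reactant at its lowest located minimum at ωB97M-V/def2-TZVP//B3LYP-D3(BJ)/def2-SVP in the gas phase. Taken as a free energy, it shows a 31.0 kcal/mol barrier in free energy (harmonic, 1 atm) above the reactant at its lowest located minimum at ωB97M-V/def2-TZVP//B3LYP-D3(BJ)/def2-SVP in the gas phase. What does the handling of the low modes do to that? Treated after Grimme, they give a 31.2 kcal/mol barrier in free energy (low modes after Grimme, 1 atm) above the reactant at its lowest located minimum at ωB97M-V/def2-TZVP//B3LYP-D3(BJ)/def2-SVP in the gas phase.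

One choice in a free energy is still open. A standard state fixes the pressure or concentration at which every species is counted, and for dissolved species that reference is a concentration. On the concentration scale, the harmonic treatment gives a 31.0 kcal/mol barrier in free energy (harmonic, 1 M) above the reactant at its lowest located minimum at ωB97M-V/def2-TZVP//B3LYP-D3(BJ)/def2-SVP in the gas phase. The other treatment of the low modes gives a 31.2 kcal/mol barrier in free energy (low modes after Grimme, 1 M) above the reactant at its lowest located minimum at ωB97M-V/def2-TZVP//B3LYP-D3(BJ)/def2-SVP in the gas phase.

One worry is left. Keep the geometries and change the level: the barrier in electronic energy above the reactant at its lowest located minimum in the gas phase, always with the saddle point and the minima on both sides as optimised at B3LYP-D3(BJ)/def2-SVP, comes to 31.9 kcal/mol at B3LYP-D3(BJ)/def2-SVP, 29.9 kcal/mol at PBE0-D3(BJ)/def2-SVP, 31.1 kcal/mol at PBE0-D3(BJ)/def2-TZVP and 34.2 kcal/mol at ωB97M-V/def2-TZVP. What does each change amount to, counted from the level of the geometries? Set against B3LYP-D3(BJ)/def2-SVP, PBE0-D3(BJ)/def2-SVP//B3LYP-D3(BJ)/def2-SVP lowers the barrier, counted from the reactant at its lowest located minimum, by 2.0 kcal/mol, both in electronic energy in the gas phase. For the second basis set, set against B3LYP-D3(BJ)/def2-SVP, PBE0-D3(BJ)/def2-TZVP//B3LYP-D3(BJ)/def2-SVP moves the barrier, counted from the reactant at its lowest located minimum, by 0.8 kcal/mol, which counts as about the same, both in electronic energy in the gas phase.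

There remains the end of the path. The path ends with a reaction energy of -32.5 kcal/mol in electronic energy between the minima at the two ends of the path at B3LYP-D3(BJ)/def2-SVP in the gas phase. The step shows a reaction energy of -28.5 kcal/mol in electronic energy between the minima at the two ends of the path at ωB97M-V/def2-TZVP//B3LYP-D3(BJ)/def2-SVP in the gas phase.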